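Which groups sit on the reacting atoms? In the reactant `O=[S:7]1(=O)[CH2:5][CH:3]=[CH:6][C:4](Br)=[CH:1][CH2:8]1`, S7 bears two oxygens and stands in a seven-membered ring between two methylene carbons, C5 and C8. C5 is bonded to C3, which shares a ring double bond with C6. C8 is bonded to C1, which shares another ring double bond with C4. Bromine sits on C4, and a single bond links C4 to C6.

What is the step as drawn? It runs `O=[S:7]1(=O)[CH2:5][CH:3]=[CH:6][C:4](Br)=[CH:1][CH2:8]1>>O=[S:7]=O.Br/[C:4](=[CH:6]/[CH:3]=[CH2:5])[CH:1]=[CH2:8]`. The step drawn here, read from left to right, is a cheletropic loss of sulfur dioxide from a 2,7-dihydrothiepine 1,1-dioxide to a hexa-1,3,5-triene whose middle double bond is cis along the chain.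

Which bonds break? Two bonds break, C5-S7 and C8-S7, and S7 leaves with its two oxygens as `O=S=O`.

What becomes of the carbon chain? C5-C3, C6-C4 and C1-C8 each rise to a double bond, and C3-C6 and C4-C1 each drop to a single bond. C5 and C8 are now the methylene ends of the open chain `C=C/C=C(/Br)C=C`, with sulfur gone from both.

Geometries from B3LYP-D3(BJ)/def2-SVP; on them electronic energies in the gas phase, barriers from the reactant at its lowest located minimum. 34.6 kcal/mol at M06-2X/def2-TZVP, 37.5 kcal/mol at ωB97M-V/def2-TZVP: this step's barrier moves by +2.9 kcal/mol between the two. In its class the 137 steps computed alike have a median move of +2.7 kcal/mol; the middle eight tenths reach from +2.5 kcal/mol to +3.0 kcal/mol: this step lies inside that span. The class's median added to the barrier at M06-2X/def2-TZVP estimates the barrier at ωB97M-V/def2-TZVP for a next step computed alike, 0.3 kcal/mol being the allowance: among the steps counted the allowance covered eight of ten or more. Before anything is added, this step's two barriers stand 2.9 kcal/mol apart; the sum comes to 37.3 kcal/mol with the median, 0.2 kcal/mol away: within the allowance. This step is itself among the 137 steps counted.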